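One bond has to form and two have to break in `COCc1ccc[n:8]c1.[CH2:2]1[O:6][O:9]1>>COCc1ccc[n+:8]([O-:6])c1.[CH2:2]=[O:9]`: N8-O6 forms, O6-O9 breaks and O6-C2 breaks. The ring of `[CH2:2]1[O:6][O:9]1` has three atoms, one carbon and two oxygens. `COCc1ccc[n:8]c1` is a pyridine carrying a methoxymethyl group. O9-C2 rises to a double bond in `C=O`, and O6 ends on N8 in `COCc1ccc[n+]([O-])c1`. The step drawn here, read from left to right, is an oxidation of a pyridine at nitrogen to its N-oxide by a dioxirane.

Two things are open for a sceptic. How high is the saddle point on the way from the two starting molecules to the two products? And when somebody quotes "the barrier" of this step, which quantity has been quoted? One saddle point can carry several numbers, each of them correct, so the convention has to be fixed before any number is worth reading. Unless the sentence names something else, read every energy as electronic energy at ωB97M-V/def2-TZVP on geometries from B3LYP-D3(BJ)/def2-SVP in the gas phase and every barrier as measured from the separated molecules.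

The calculation finds, as its starting value, a barrier of 20.8 kcal/mol above the separated molecules, in electronic energy at ωB97M-V/def2-TZVP//B3LYP-D3(BJ)/def2-SVP in the gas phase. What has to be known next is whether the vibrational zero-point term moves that figure. Counting that term, the step has a barrier of 20.8 kcal/mol above the separated molecules, in electronic energy with zero-point energy at ωB97M-V/def2-TZVP//B3LYP-D3(BJ)/def2-SVP in the gas phase. Beside this, at B3LYP-D3(BJ)/def2-SVP in the gas phase, electronic energy with zero-point energy in place of electronic energy moves the barrier, counted from the separated molecules, by 0.0 kcal/mol: the two values count as about the same.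

Thermal terms come next, and the question is where enthalpy places the same saddle point. Here the step has a barrier of 20.7 kcal/mol above the separated molecules, in enthalpy at ωB97M-V/def2-TZVP//B3LYP-D3(BJ)/def2-SVP in the gas phase.

What about free energy, with every vibration treated as harmonic? That choice brings a barrier of 31.1 kcal/mol above the separated molecules, in free energy (harmonic, 1 atm) at ωB97M-V/def2-TZVP//B3LYP-D3(BJ)/def2-SVP in the gas phase. Alongside that figure, at B3LYP-D3(BJ)/def2-SVP in the gas phase, free energy (harmonic, 1 atm) in place of electronic energy raises the barrier, counted from the separated molecules, by 10.3 kcal/mol. Can the softest vibrations be trusted in such a number? Their treatment has to be named, and the saddle point then stands at a barrier of 32.1 kcal/mol above the separated molecules, in free energy (low modes after Grimme, 1 atm) at ωB97M-V/def2-TZVP//B3LYP-D3(BJ)/def2-SVP in the gas phase.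

One choice remains open, the reference state. A standard state is the reference condition at which every species is taken to be present when a free energy is quoted, and for dissolved species the convention is a fixed molar concentration in place of a fixed gas pressure. On that footing the harmonic treatment gives a barrier of 29.2 kcal/mol above the separated molecules, in free energy (harmonic, 1 M) at ωB97M-V/def2-TZVP//B3LYP-D3(BJ)/def2-SVP in the gas phase. The treatment of the low modes gives a barrier of 30.2 kcal/mol above the separated molecules, in free energy (low modes after Grimme, 1 M) at ωB97M-V/def2-TZVP//B3LYP-D3(BJ)/def2-SVP in the gas phase.

Where does the step lead, once the saddle point is passed? The step has a -27.2 kcal/mol reaction energy between the minima at the two ends of the path, in electronic energy at ωB97M-V/def2-TZVP//B3LYP-D3(BJ)/def2-SVP in the gas phase. It also has a -33.6 kcal/mol reaction energy between the minima at the two ends of the path, in electronic energy at B3LYP-D3(BJ)/def2-SVP in the gas phase.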